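The bonds that have to be made and broken are read from the atom labels of the reaction `O=[c:5]1[o:7][c:1](-c2ccc(-c3ccccc3Cl)cc2)[n:9][s:4]1>>O=[C:5]=[O:7].Clc1ccccc1-c1ccc([C:1]#[N+:9][S-:4])cc1`. The step drawn here, read from left to right, is a loss of carbon dioxide from a 1,3,4-oxathiazol-2-one to a nitrile sulfide. C1-O7 and S4-C5 are gone on the product side, and the drawing shows no bond between a pair of atoms that were unbonded in the reactant. The reactant is one molecule built on a five-membered ring, whose atoms are, in sequence, C5, O7, C1, N9 and S4. C5 is a carbonyl carbon: it carries an exocyclic oxygen and is bonded to O7 and S4 in the ring. C1 stands between O7 and N9 and bears the one substituent on the ring, a benzene ring whose para position carries a second benzene ring. That outer ring has a chlorine atom ortho to the bond joining the two benzene rings. Written with localised bonds, the five-membered ring has its double bond between C1 and N9, and the reactant has no formal charges. Two molecules stand on the product side. One is carbon dioxide, in which C5 is doubly bonded to O7 and to the oxygen that was exocyclic. In the other, the chlorinated biaryl group stands on C1, C1 is triply bonded to N9, and S4 is a terminal atom attached to N9. N9 carries a formal positive charge and S4 a formal negative charge. The two levels differ in how the energy is computed, not in the structures: the geometries are those of B3LYP-D3(BJ)/def2-SVP; electronic energies in the gas phase are used throughout; by reaction energy is meant the difference between the separate, relaxed molecules of the two sides. The reaction energy of this step is 9.6 kcal/mol at B3LYP/def2-SVP, 14.5 kcal/mol at B3LYP-D3(BJ)/def2-SVP: the reaction energy shifts by +4.9 kcal/mol. Over 261 counted steps of this class, the median shift is +4.8 kcal/mol, with eight of ten between +4.5 kcal/mol and +5.3 kcal/mol; this step is among those counted and lies inside that span. On a further step of the class, the reaction energy at B3LYP-D3(BJ)/def2-SVP is estimated as the one at B3LYP/def2-SVP plus 4.8 kcal/mol, give or take 0.5 kcal/mol, as far as that span reaches from the median; the margin is on the shift between the two levels alone, not on how accurate either level is. On this step: 9.6 kcal/mol plus 4.8 kcal/mol gives 14.4 kcal/mol, against 14.5 kcal/mol at B3LYP-D3(BJ)/def2-SVP, a gap of 0.1 kcal/mol, inside the margin.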